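`FC(F)(F)[C:2]([CH:4]=[CH2:8])=[CH2:5].Fc1cccc(C[CH:1]=[O:7])c1`

The diene carries a trifluoromethyl group on C2, an inner carbon double-bonded to the methylene end C5 and single-bonded to C4, and C4 is double-bonded to the methylene end C8. In the aldehyde, the carbonyl carbon C1 is double-bonded to O7 and bears one hydrogen and a methylene group, which links it to a benzene ring with one fluorine. The reaction as drawn is `FC(F)(F)[C:2]([CH:4]=[CH2:8])=[CH2:5].Fc1cccc(C[CH:1]=[O:7])c1>>Fc1cccc(C[C@@H:1]2[CH2:5][C:2](C(F)(F)F)=[CH:4][CH2:8][O:7]2)c1`. As drawn, from left to right, this step is a hetero-Diels-Alder reaction of a diene with a heterodienophile. Two bonds form, C5-C1 and C8-O7, and a six-membered ring closes. C2-C4 rises to a double bond, while C5-C2, C4-C8 and C1-O7 each drop to a single bond. The transition state is exo, and its reacting atoms form a ring of six atoms.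

The forecaster reasoned that the trifluoromethyl group would pull electron density out of the diene. It expected a poor electronic match with the carbonyl group. The forecaster assumed that no Lewis acid or solvent would help the step over its barrier. The forecaster thought that the trifluoromethyl group would push the barrier above that of an unsubstituted diene. For the energy of the whole step, the forecaster reasoned that the strong carbon-oxygen pi bond would limit the energy released. The forecaster assumed that the trifluoromethyl group on the new double bond would add no stabilization. The step should still run downhill.

For the numbers that now come, the level is ωB97M-V/def2-TZVP//B3LYP-D3(BJ)/def2-SVP in the gas phase, the energies are given in electronic energy and a barrier is counted from the separated molecules, unless something else is named. The climb to the transition state comes out as a barrier of 24.1 kcal/mol at ωB97M-V/def2-TZVP//B3LYP-D3(BJ)/def2-SVP in the gas phase, in electronic energy, above the separated molecules. For that height, the blind forecast of 30.0 kcal/mol for the barrier in electronic energy above the separated molecules at ωB97M-V/def2-TZVP//B3LYP-D3(BJ)/def2-SVP in the gas phase came out 5.9 kcal/mol too high. The minimum at the reactant end of the path offers another starting point, and there the count gives a barrier of 29.7 kcal/mol at ωB97M-V/def2-TZVP//B3LYP-D3(BJ)/def2-SVP in the gas phase, in electronic energy, above the complex of the two partners. Counted from the complex of the two partners the barrier in electronic energy at B3LYP-D3(BJ)/def2-SVP in the gas phase is 8.3 kcal/mol higher than counted from the separated molecules. The depth of the complex is no sharp number here: in a double-zeta basis close partners borrow each other's basis functions, and that lowers both the complex and the transition state by a few kcal/mol against the separated molecules.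

The level of theory is the next thing to vary, with the geometries kept in place. Level after level on the same structures (the saddle point and the minima on both sides, from B3LYP-D3(BJ)/def2-SVP), the barrier in electronic energy above the separated molecules in the gas phase reads 17.2 kcal/mol at B3LYP-D3(BJ)/def2-SVP, 16.6 kcal/mol at B3LYP-D3(BJ)/6-31G(d), 20.9 kcal/mol at ωB97X-D/def2-SVP and 24.1 kcal/mol at ωB97M-V/def2-TZVP. Measured against the level of the geometries, from B3LYP-D3(BJ)/def2-SVP to B3LYP-D3(BJ)/6-31G(d)//B3LYP-D3(BJ)/def2-SVP the barrier, counted from the separated molecules, moves by 0.6 kcal/mol: the two values count as about the same; both barriers are in electronic energy in the gas phase. In the second comparison, from B3LYP-D3(BJ)/def2-SVP to ωB97X-D/def2-SVP//B3LYP-D3(BJ)/def2-SVP the barrier, counted from the separated molecules, rises by 3.7 kcal/mol; both barriers are in electronic energy in the gas phase.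

Continuum models of the surroundings enter last. The barrier, counted from the separated molecules, rises by 1.1 kcal/mol on the way from the gas phase into a conductor-like polarizable continuum model of toluene, at B3LYP-D3(BJ)/def2-SVP, in electronic energy, and the barrier, counted from the separated molecules, rises by 1.2 kcal/mol on the way from the gas phase into the SMD (solvation model based on density) continuum model of toluene, at B3LYP-D3(BJ)/def2-SVP, in electronic energy. The barrier, counted from the separated molecules, rises by 2.0 kcal/mol on the way from the gas phase into a conductor-like polarizable continuum model of acetonitrile, at B3LYP-D3(BJ)/def2-SVP, in electronic energy, and the barrier, counted from the separated molecules, rises by 1.6 kcal/mol on the way from the gas phase into the SMD (solvation model based on density) continuum model of acetonitrile, at B3LYP-D3(BJ)/def2-SVP, in electronic energy.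

The path ends with a reaction energy of -26.1 kcal/mol at ωB97M-V/def2-TZVP//B3LYP-D3(BJ)/def2-SVP in the gas phase, in electronic energy, between the minima at the two ends of the path. The geometry's own level gives a reaction energy of -23.9 kcal/mol at B3LYP-D3(BJ)/def2-SVP in the gas phase, in electronic energy, between the minima at the two ends of the path. The full step has a reaction energy of -31.7 kcal/mol at ωB97M-V/def2-TZVP//B3LYP-D3(BJ)/def2-SVP in the gas phase, in electronic energy, between the separate, relaxed molecules of the two sides. The blind forecast of -17.0 kcal/mol for the reaction energy in electronic energy between the separate, relaxed molecules of the two sides at ωB97M-V/def2-TZVP//B3LYP-D3(BJ)/def2-SVP in the gas phase came out 14.7 kcal/mol too high.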